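In the ketene `O=[C:4]=[C:1](Cl)Cl`, C1 carries two chlorine atoms and is double-bonded to C4, which in turn carries the oxygen. In the alkyne `COC(OC)[C:5]#[C:6]C(F)(F)F`, C5 bears the dimethoxymethyl group and C6 bears the trifluoromethyl group, and these two carbons share the triple bond. The step as drawn is `O=[C:4]=[C:1](Cl)Cl.COC(OC)[C:5]#[C:6]C(F)(F)F>>COC(OC)[C:5]1=[C:6](C(F)(F)F)[C:4](=O)[C:1]1(Cl)Cl`. The step drawn here, read from left to right, is a [2+2] cycloaddition of a ketene with an alkyne to a cyclobutenone. Two bonds form, C1-C5 and C4-C6. C1-C4 drops to a single bond. C5 and C6, joined by a triple bond in the alkyne, stay joined by a double bond in the product. The product `COC(OC)C1=C(C(F)(F)F)C(=O)C1(Cl)Cl` holds a four-membered ring. Around that ring, the carbon with the two chlorine atoms lies next to the carbon with the dimethoxymethyl group, and the carbonyl carbon lies next to the carbon with the trifluoromethyl group.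

How high is the barrier on the way to this ring? From which point on the path is that height taken, and what becomes of the number when the structures stay and the energy method changes?

What follows is electronic energy at ωB97M-V/def2-TZVP on geometries from B3LYP-D3(BJ)/def2-SVP in the gas phase, with each barrier counted from the separated molecules, wherever nothing else is named. The two molecules meet an 18.7 kcal/mol barrier above the separated molecules, in electronic energy at ωB97M-V/def2-TZVP//B3LYP-D3(BJ)/def2-SVP in the gas phase on their way to the product.

The separated molecules are one possible starting point. At the reactant end of the path the two partners form a complex, and that minimum offers a starting point of its own. The same saddle point then carries a 24.7 kcal/mol barrier above the complex of the two partners, in electronic energy at ωB97M-V/def2-TZVP//B3LYP-D3(BJ)/def2-SVP in the gas phase. As for the distance between the two zeros, counted from the complex of the two partners the barrier in electronic energy at B3LYP-D3(BJ)/def2-SVP in the gas phase is 9.1 kcal/mol higher than counted from the separated molecules. Keep basis-set superposition in mind: with a double-zeta basis, partners that sit close use each other's basis functions, so the complex and the saddle point both come out a few kcal/mol too low relative to the separated molecules.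

The next question concerns the energy method. What does each method give for one fixed set of structures? Keeping the structures of the saddle point and of the minima on both sides as B3LYP-D3(BJ)/def2-SVP gave them, the barrier in electronic energy above the separated molecules in the gas phase is 11.6 kcal/mol at B3LYP-D3(BJ)/def2-SVP, 17.3 kcal/mol at M06-2X/6-311+G(d,p), 19.4 kcal/mol at M06-2X/def2-TZVP, 9.9 kcal/mol at PBE0-D3(BJ)/def2-SVP and 18.7 kcal/mol at ωB97M-V/def2-TZVP. Each of the other methods can also be set against the method that supplied the geometries. For the first comparison, from B3LYP-D3(BJ)/def2-SVP to M06-2X/def2-TZVP//B3LYP-D3(BJ)/def2-SVP the barrier, counted from the separated molecules, rises by 7.8 kcal/mol; both barriers are in electronic energy in the gas phase. In the second, from B3LYP-D3(BJ)/def2-SVP to M06-2X/6-311+G(d,p)//B3LYP-D3(BJ)/def2-SVP the barrier, counted from the separated molecules, rises by 5.7 kcal/mol; both barriers are in electronic energy in the gas phase. In the third, from B3LYP-D3(BJ)/def2-SVP to PBE0-D3(BJ)/def2-SVP//B3LYP-D3(BJ)/def2-SVP the barrier, counted from the separated molecules, falls by 1.7 kcal/mol; both barriers are in electronic energy in the gas phase.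

Where does the step lead once the ring has closed? The step shows a -52.4 kcal/mol reaction energy between the minima at the two ends of the path, in electronic energy at ωB97M-V/def2-TZVP//B3LYP-D3(BJ)/def2-SVP in the gas phase. The path has a -52.5 kcal/mol reaction energy between the minima at the two ends of the path, in electronic energy at B3LYP-D3(BJ)/def2-SVP in the gas phase.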